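`O=[c:3]1[o:9][n:4][c:2](-[c:5]2ccccc2C2CCCC2)[o:6]1`

On the drawn ring, C2 carries the aryl group through C5, and the aryl carbon next to C5 bears a cyclopentyl group. C3 carries a carbonyl oxygen and is bonded to O6 and O9, while N4 links O9 to C2. The reaction as drawn is `O=[c:3]1[o:9][n:4][c:2](-[c:5]2ccccc2C2CCCC2)[o:6]1>>O=[C:3]=[O:9].c1cc[c:5]([N:4]=[C:2]=[O:6])c(C2CCCC2)c1`. The reactant `O=[c:3]1[o:9][n:4][c:2](-[c:5]2ccccc2C2CCCC2)[o:6]1` is a five-membered ring with two oxygen atoms, one nitrogen atom and two carbon atoms. It gives carbon dioxide, `O=[C:3]=[O:9]`, and the aryl isocyanate `[O:6]=[C:2]=[N:4][c:5]1ccccc1C1CCCC1`. The bond C5-N4 forms, and the bonds C5-C2, N4-O9 and C3-O6 break. C3 leaves with O9 as carbon dioxide, and C5 moves from C2 to N4.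

As drawn, from left to right, this step is a loss of carbon dioxide from a dioxazolone to an isocyanate (the Lossen type).

The forecaster reasoned that the nitrogen-oxygen bond N4-O9 would be the weakest link and would stretch first. It reasoned that the shift of C5 to N4 would be the later event and would complete on the far side of the saddle. It concluded that the path would run in two stages over a single saddle. The forecaster judged that this saddle would lie at a central position because the ring opening would be advanced while the product bonds would remain unformed. The forecaster reasoned that the cost of breaking the nitrogen-oxygen bond against the gain from forming carbon dioxide would set the barrier.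

The path can now be followed from the reactant end. The level is B3LYP-D3(BJ)/def2-SVP in the gas phase and the energies are given in electronic energy, unless something else is named; a barrier is counted from the minimum at the reactant end of the path. By bond order is meant the Wiberg bond order in the IAO basis. The ring atoms N4, O9, C3 and O6 are the place to start. Around N4 and O9, the calculation shows that at 24% of the stretch of the path in which the bonds change the electronic energy at B3LYP-D3(BJ)/def2-SVP in the gas phase is 33.5 kcal/mol above the minimum at the reactant end of the path, with C5-N4 at 2.23 Å (bond order 0.10), C5-C2 at 1.51 Å (0.90), N4-O9 at 1.81 Å (0.55), C3-O6 at 1.88 Å (0.41).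

Where does the transition state lie? The transition state comes at 32% of the stretch of the path in which the bonds change. The blind forecast that the transition state would be central holds: judged by how far the bond changes have come, the transition state is central.

The height of that saddle comes next. The calculation gives a 36.5 kcal/mol barrier in electronic energy above the minimum at the reactant end of the path at B3LYP-D3(BJ)/def2-SVP in the gas phase. Beside it stands a 40.4 kcal/mol barrier in electronic energy above the minimum at the reactant end of the path at ωB97M-V/def2-TZVP//B3LYP-D3(BJ)/def2-SVP in the gas phase. The blind forecast of 30.0 kcal/mol for the barrier in electronic energy above the minimum at the reactant end of the path at B3LYP-D3(BJ)/def2-SVP in the gas phase came out 6.5 kcal/mol too low.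

Do the bonds change together or one after the other? The blind forecast that N4-O9 would change before C5-N4 along the path holds: along the path N4-O9 changes before C5-N4. Of the other bonds, along the path C3-O6 changes before C5-N4, and along the path N4-O9 changes before C5-C2. As for the shape of the profile, the blind forecast that the path would run in two stages does not hold: the path has a single stage.

The atom to watch next is C5, between N4 and C2. At C5, the path then shows that at 76% of the stretch of the path in which the bonds change the electronic energy at B3LYP-D3(BJ)/def2-SVP in the gas phase is 7.7 kcal/mol below the minimum at the reactant end of the path, with C5-N4 at 1.51 Å (bond order 0.83), C5-C2 at 1.85 Å (0.21), N4-O9 at 2.62 Å (0.00), C3-O6 at 2.46 Å (0.02). At 76% of that stretch the path is not yet at its end: the energy there lies 41.9 kcal/mol above the minimum at the product end of the path. The step has a reaction energy in electronic energy between the minima at the two ends of the path at B3LYP-D3(BJ)/def2-SVP in the gas phase that comes to -49.6 kcal/mol.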